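`O=[C:7]1[C@H:5]2[CH:11]=[C:2](C(F)(F)F)[C@@H:8]([O:1]1)[CH:4]=[C:10]2Br`

Two bonds have to break, C5-C7 and C8-O1, in the reaction `O=[C:7]1[C@H:5]2[CH:11]=[C:2](C(F)(F)F)[C@@H:8]([O:1]1)[CH:4]=[C:10]2Br>>O=[C:7]=[O:1].FC(F)(F)[c:2]1[cH:11][cH:5][c:10](Br)[cH:4][cH:8]1`. As drawn, from left to right, this step is a retro-Diels-Alder loss of carbon dioxide from the bicyclic adduct of a 2-pyrone and an alkyne.

No link forms between atoms that were apart in the reactant, so the account starts from what the drawing holds. C5 and C8 are the bridgeheads of a bicyclic skeleton, and three bridges join them. One bridge is C11 and C2, with a double bond between them and the trifluoromethyl group on C2. A second is C10 and C4, again with a double bond between them, and with the bromine on C10. The third is the ester bridge of C7 and O1, in which C7 also carries the carbonyl oxygen. The two breaking bonds are of different kinds: C5-C7 joins two carbons, while C8-O1 joins a carbon and an oxygen. C7 and O1 leave as carbon dioxide, and O1-C7 rises to a double bond. The six carbons C2, C11, C5, C10, C4 and C8 stay behind as a benzene ring, in which the bromine and the trifluoromethyl group stand para to each other, and C5, C11, C4 and C8 each carry one hydrogen. The open matters are where along the path the transition state stands, how high it lies, and how far the two breaking bonds have gone there.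

Throughout this account, barriers are counted from the minimum at the reactant end of the path; unless something else is named they are given in electronic energy, in the gas phase, at B3LYP-D3(BJ)/def2-SVP. Likewise, the charges are IAO charges and the bond orders are of Wiberg's kind, in the IAO basis.

The atoms to watch are C5 and C8, where the two breaking bonds end. The point at 1% of the stretch of the path in which the bonds change has an electronic energy at B3LYP-D3(BJ)/def2-SVP in the gas phase of 4.2 kcal/mol above the minimum at the reactant end of the path, with 1.58 Å for C5-C7 (bond order 0.86), 1.57 Å for C8-O1 (0.83).

Where does the transition state lie? The transition state lies at 35% of the stretch of the path in which the bonds change.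

How high does it stand? The calculation finds a barrier of 15.0 kcal/mol in electronic energy above the minimum at the reactant end of the path at B3LYP-D3(BJ)/def2-SVP in the gas phase. Beside it stands a barrier of 19.7 kcal/mol in electronic energy above the minimum at the reactant end of the path at ωB97M-V/def2-TZVP//B3LYP-D3(BJ)/def2-SVP in the gas phase.

How far have the two breaking bonds gone at the transition state? The two breaking bonds have made 39% of their change in bond order at the transition state, on average: by that measure (under 40% early, over 60% late) it is early; where it lies on the way, in per cent of the stretch, is another measure. Along the path the bonds change in one stage.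

The same two bonds, C5-C7 and C8-O1, are the ones to read on the other side of the transition state. The point at 76% of the stretch of the path in which the bonds change has an electronic energy at B3LYP-D3(BJ)/def2-SVP in the gas phase of 6.9 kcal/mol below the minimum at the reactant end of the path, with 2.16 Å for C5-C7 (bond order 0.18), 2.20 Å for C8-O1 (0.08). The path goes on beyond the point at 76% of that stretch: the energy there is still 46.1 kcal/mol above the minimum at the product end of the path. The step as a whole has a reaction energy in electronic energy between the minima at the two ends of the path at B3LYP-D3(BJ)/def2-SVP in the gas phase that comes to -53.0 kcal/mol.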